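`CO[B:4](OC)[CH2:8]/[CH:1]=[CH:5]/c1cc(F)cc(F)c1`

Two methoxy groups sit on boron B4 and a difluorophenyl ring sits on the alkene carbon C5 in the reaction as drawn, `CO[B:4](OC)[CH2:8]/[CH:1]=[CH:5]/c1cc(F)cc(F)c1>>CO[B:4](OC)[C@@H:5](c1cc(F)cc(F)c1)[CH:1]=[CH2:8]`. The step drawn here, read from left to right, is a 1,3-borotropic shift of an allylboron compound. The reactant is a neutral molecule with three-coordinate boron: B4 is bonded to the two methoxy oxygens and to C8, and no atom carries a formal charge. C8 is a methylene carbon with two hydrogens, joined by a single bond to C1. C1 bears one hydrogen and is joined by a double bond to C5. C5 bears one hydrogen and the aryl ring, whose two fluorine atoms both stand meta to the ring carbon bonded to C5. The double bond is drawn trans, with C8 and the aryl ring on opposite sides of it. The three carbons C8, C1 and C5 make up the allyl chain, with boron at the C8 end and the aryl ring at the C5 end. The methoxy groups, the aryl ring and the hydrogens keep their places, and reactant and product are isomers. The bond B4-C5 forms and the bond B4-C8 breaks. C8-C1 rises to a double bond, and C1-C5 drops to a single bond. New in the product are a terminal vinyl group, in which C8 is a methylene end, and a stereocentre at C5, which now bears boron, the aryl ring, one hydrogen and C1; the reaction as drawn shows one enantiomer. B3LYP-D3(BJ)/def2-SVP for energies, geometries and harmonic frequencies alike, an ideal gas at 298.15 K and 1 atm; in this class one molecule passes through the saddle point, and barriers count from the reactant at its lowest located minimum. Added here are the changes in zero-point energy and thermal enthalpy and the entropy term, which is minus the temperature times the change in entropy. In electronic energy 43.0 kcal/mol, in free energy 44.1 kcal/mol: this reaction's correction comes to +1.1 kcal/mol. By itself the entropy term is +2.6 kcal/mol: on one molecule's way to the saddle point, translation and nearly all rotation stay as they were. Four in five of 131 counted reactions of the class show a correction from +1.4 kcal/mol to +4.1 kcal/mol, median +2.8 kcal/mol; here it lies under that range. Among these reactions a correction of +2.8 kcal/mol brought the electronic barrier to the one in free energy, within a margin of 1.4 kcal/mol, in at least four cases in five. For this reaction the sum is 45.8 kcal/mol, the computed barrier 44.1 kcal/mol: a gap of 1.7 kcal/mol, outside the margin.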